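Here is the step, and you start with what sits on and beside the reacting atoms: `O=[C:2]1[CH2:9][CH:1]=[CH:8][C@H:3](C(F)(F)F)[O:4]1>>O=[C:2]=[O:4].FC(F)(F)/[CH:3]=[CH:8]/[CH:1]=[CH2:9]`. What does C3 carry? It carries the trifluoromethyl group and one hydrogen, it is bonded to the ring oxygen O4, and it is drawn as a defined stereocentre. What stands next to it? On one side you have O4, and on the other C8, a ring carbon with one hydrogen that is double-bonded to C1. C1 also has one hydrogen, and it is joined to C9, a methylene carbon. C9 is attached to C2, the carbonyl carbon, which carries an oxygen outside the ring and closes the ring through O4. Walk round from C2 through C9, C1, C8 and C3 to O4, and you have counted six ring atoms. The ring carries nothing beyond the trifluoromethyl group and the carbonyl oxygen.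

Now look to the right of the arrow. Two molecules stand there: carbon dioxide, `O=[C:2]=[O:4]`, and the diene `[CH2:9]=[CH:1]/[CH:8]=[CH:3]/C(F)(F)F`. Carbon dioxide holds C2, O4 and the former carbonyl oxygen. The diene holds the chain C3, C8, C1 and C9, with the trifluoromethyl group still on C3.

The step drawn here, read from left to right, is a retro-hetero-Diels-Alder loss of carbon dioxide from a 3,6-dihydro-2-pyranone to a diene.

What has to change between these structures? Two bonds break: C9-C2 and C3-O4. No bond forms between atoms that were apart. C9-C1 rises to a double bond. C8-C3 rises to a double bond. C1-C8 drops to a single bond. O4-C2 rises to a double bond, and this gives C2 its two carbon-oxygen double bonds. Count them up, and you find that every one of the six ring bonds changes in the same step.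

Where does that leave each end of the chain? C9 becomes the methylene end of the diene. C3 becomes the other end, bearing the trifluoromethyl group and its hydrogen, and as a doubly bonded carbon it is no longer a stereocentre. So how far have C9-C2 and C3-O4 come at the saddle point, and where does this step stand among its like?

Energies are electronic, at B3LYP-D3(BJ)/def2-SVP in the gas phase, counted from the minimum at the reactant end of the path; how far a bond has come means the share made of its change in Wiberg bond order between the path's two ends. 43.6 kcal/mol up to the saddle point, -0.5 kcal/mol from end to end of the path. The saddle point has C9-C2 at 1.79 Å (bond order 0.60) and C3-O4 at 2.12 Å (bond order 0.31). On the mean the two breaking bonds have come 53% of their way at the saddle point; the 409 steps of its class computed alike show a median of 53%, eight of ten between 50% and 56%: this step lies inside that span. Up to a reaction energy of -0.4 kcal/mol, their median, these steps make up the half with the lower reaction energies, with saddle points at a median of 53%; the other half at 54%: within a point of each other: in this class the two halves do not part; this step is of the half with the lower reaction energies. Three classes, computed alike and ordered by their median reaction energies, each with that median and, behind it, the median of how far the bonds have come at its saddle points: 233 steps of the kind a 1,3-dipolar cycloaddition of a diazo compound to an alkyne: -44.0 kcal/mol, 27%; 54 steps of the kind a ring closure of an alpha-diazoimine to a 1,2,3-triazole: -22.4 kcal/mol, 20%; this step's own class, 409 steps: -0.4 kcal/mol, 53%. Over the steps of this step's class the bond in C9-C2's place is the further along at the saddle point in 0 of every 100, the one in C3-O4's place in 100; in 0 the two are level or no call can be made; in this step C3-O4 is the further along. Eight of ten or more of the steps of this step's class keep within 3 points of its median; allow for as much on a next step of the class.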